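`C[C@:6]1([N+](=O)[O-])[CH:9]=[CH:8][O:3]1>>C/[C:6]([N+](=O)[O-])=[CH:9]/[CH:8]=[O:3]`

`C[C@@:6]1(c2c(F)c(F)c(F)c(F)c2F)[CH:9]=[CH:8][O:3]1>>C/[C:6](c1c(F)c(F)c(F)c(F)c1F)=[CH:9]/[CH:8]=[O:3]`

The two reactions shown share their class: either one, taken from left to right as drawn, is a four-electron ring opening of a 2H-oxete.

The single change between the two structures is the group on C6: a nitro group in the nitro member, a pentafluorophenyl ring in the pentafluorophenyl member. In each member the left-hand side is a four-membered ring made of O3, C8, C9 and C6. O3 joins C8 and C6, C8 and C9 share the ring's double bond, and C6 is the saturated ring carbon, which carries a methyl group beside the changed group. The right-hand side of each member has no four-membered ring. It is an open chain, with C6 at one end of a carbon-carbon double bond and an aldehyde at the other end of the chain, made up of C8 and O3. Reading one side against the other, O3-C6 breaks. C9-C6 rises to a double bond. O3-C8 rises to a double bond as well. C8-C9 drops to a single bond. The changed group stands directly on C6 on both sides, so it sits on an atom whose bonds change: on the left-hand side C6 is bonded to O3, and on the right-hand side C6 is double-bonded to C9. The atom attached to C6 is the nitrogen of the nitro group in the nitro member and a carbon of the fluorinated ring in the pentafluorophenyl member.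

Right-hand side less left-hand side, taken between the reactant and the product, each at its lowest located minimum: that is either member's reaction energy; lower means further towards the negative; at 1.0 kcal/mol or less apart, two reaction energies are too close to call; gas phase and electronic energy are common to the four reaction energies; the four numbers rest on the structures optimised at B3LYP-D3(BJ)/def2-SVP.

At B3LYP/def2-SVP the nitro member shows a reaction energy of -25.1 kcal/mol, the pentafluorophenyl member one of -29.0 kcal/mol: a difference of 3.9 kcal/mol, and the pentafluorophenyl member lies lower.

The reaction energies at B3LYP-D3(BJ)/def2-SVP are -25.1 kcal/mol (the nitro member) and -29.2 kcal/mol (the pentafluorophenyl member); the pentafluorophenyl member's reaction energy is the lower of the two, by 4.1 kcal/mol.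

The pentafluorophenyl member's reaction energy less the nitro member's equals the energy of an exchange on paper, in which the pentafluorophenyl member's reaction runs forwards and the nitro member's backwards.

From B3LYP/def2-SVP to B3LYP-D3(BJ)/def2-SVP, 0.0 kcal/mol is the shift of the nitro member's reaction energy and -0.2 kcal/mol that of the pentafluorophenyl member's; the difference between the two changes by 0.2 kcal/mol, from -3.9 kcal/mol to -4.1 kcal/mol.

Within the class (368 counted pairs from 264 reactions), one reaction energy shifts by 0.6 kcal/mol and a pair's difference by 0.3 kcal/mol (median sizes); in eight pairs out of ten the difference changes by 0.6 kcal/mol at most; of 310 pairs with a lower member at B3LYP/def2-SVP, that member is still the lower at B3LYP-D3(BJ)/def2-SVP in 297, the other one in none, and the call is too close in 13; this pair is part of that count.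

On a further pair from this class, the difference at B3LYP/def2-SVP is kept as the estimate at B3LYP-D3(BJ)/def2-SVP, with 0.6 kcal/mol either way covering eight cases out of ten; the ranking is kept in 297 of 310 ranked pairs; the 0.3 kcal/mol of a difference compares with 0.6 kcal/mol for a reaction energy on its own: at least double; whether either level is right in itself, these counts do not say.

This pair: a change of 0.2 kcal/mol in the difference, within the 0.6 kcal/mol that covers eight pairs in ten; at B3LYP/def2-SVP as at B3LYP-D3(BJ)/def2-SVP, the lower reaction energy belongs to the pentafluorophenyl member.

How often such an estimate holds was counted on some computed cases of the class; for further cases it may hold less often.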